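`Fc1cccc([C:2]#[N+:9][O-:4])c1.C[C:3]#[C:1]Br`

Five atoms make the ring in which the bonds change: C2, N9 and O4 come from `Fc1cccc([C:2]#[N+:9][O-:4])c1`, and C3 and C1 come from `C[C:3]#[C:1]Br`. Read the structures slowly, note to self. On the aryl side, C2 carries the fluorophenyl ring and is triply bonded to N9, N9 holds a formal plus charge, and O4 at the end of the chain holds a formal minus charge. On the other side, C3 carries the methyl group, C1 carries the bromine, and the two are joined by a triple bond. The chain of C2, N9 and O4 has two ends, C2 and O4, and the triple bond has two ends, C3 and C1, so the ends can pair up in two ways. That is the fork.

One pairing is drawn here: `Fc1cccc([C:2]#[N+:9][O-:4])c1.C[C:3]#[C:1]Br>>C[c:3]1[c:2](-c2cccc(F)c2)[n:9][o:4][c:1]1Br`. Two bonds form, C2-C3 and O4-C1, and the ring that closes is `Cc1c(-c2cccc(F)c2)noc1Br`. This is the bromo-bearing carbon at oxygen path. The other pairing: `Fc1cccc([C:2]#[N+:9][O-:4])c1.C[C:3]#[C:1]Br>>C[c:3]1[o:4][n:9][c:2](-c2cccc(F)c2)[c:1]1Br`. Again two bonds form, now C2-C1 and O4-C3, and the ring that closes is `Cc1onc(-c2cccc(F)c2)c1Br`. This is the bromo-bearing carbon at carbon path.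

Keep the labels straight: C1 is the carbon with the bromine on both paths, and C3 is the carbon with the methyl group on both paths. Both products hold the same ring atoms and the same three groups. What differs is the neighbour of O4: C1 on one path, C3 on the other. The neighbour of C2 swaps accordingly.

Open questions, then. How far have the two new bonds come at each transition state? Is one of them in front of its partner? How high is the barrier on each path?

A note on the yardstick for bond progress: by bond order is meant the Wiberg bond order in the IAO basis, at B3LYP-D3(BJ)/def2-SVP.

Take the pairing that joins C2 to C3. C2-C3 has covered 20% of the way to its product bond order at the transition state of the bromo-bearing carbon at oxygen path, and O4-C1 has covered 18% of the way to its product bond order. Now the pairing that joins C2 to C1. C2-C1 has covered 20% of the way to its product bond order at the transition state of the bromo-bearing carbon at carbon path, and O4-C3 has covered 17% of the way to its product bond order.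

On to the heights of the two saddle points. For all that comes now, unless the sentence names something else, read every energy as electronic energy at ωB97M-V/def2-TZVP on geometries from B3LYP-D3(BJ)/def2-SVP in the gas phase and every barrier as measured from the separated molecules. Setting the two paths side by side, from the bromo-bearing carbon at oxygen path to the bromo-bearing carbon at carbon path the barrier in electronic energy above the separated molecules at ωB97M-V/def2-TZVP//B3LYP-D3(BJ)/def2-SVP in the gas phase goes down by 2.3 kcal/mol, from 17.9 kcal/mol to 15.6 kcal/mol. As for the ranking, the bromo-bearing carbon at carbon path is favoured over the bromo-bearing carbon at oxygen path, of the paths computed.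

What sets the two transition states apart? Start with the timing of the new bonds on each path. C2-C3 and O4-C1 are about equally far along at the transition state of the bromo-bearing carbon at oxygen path. On the other path, C2-C1 and O4-C3 are about equally far along at the transition state of the bromo-bearing carbon at carbon path. Where do the saddle points lie along their paths? The transition state is early in both paths. Looking at the new bonds across the pair, the two paths are about the same in the mean share of their change in bond order that the two forming bonds have made and the synchronicity, all at the transition state.

Next, the two products. The reaction energy in electronic energy between the separate, relaxed molecules of the two sides at ωB97M-V/def2-TZVP//B3LYP-D3(BJ)/def2-SVP in the gas phase on the bromo-bearing carbon at carbon path, -87.8 kcal/mol, is lower than that on the bromo-bearing carbon at oxygen path, -85.3 kcal/mol.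

Last comes the barrier at the level of the geometries. The barrier in electronic energy above the separated molecules at B3LYP-D3(BJ)/def2-SVP in the gas phase on the bromo-bearing carbon at carbon path, 11.9 kcal/mol, is lower than that on the bromo-bearing carbon at oxygen path, 14.5 kcal/mol.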